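At the reactant end of the path stand two partners, an alkyne and a borane, and the step between them is drawn as `C[Si](C)(C)OC[C:5]#[CH:4].C[BH:6]C>>C[Si](C)(C)OC[C:5](=[CH2:4])[B:6](C)C`. The step drawn here, read from left to right, is a hydroboration of an alkyne by a free monomeric borane, boron and hydrogen adding to one side over four centres.

The alkyne `[CH:4]#[C:5]CO[Si](C)(C)C` is terminal: C4 carries one hydrogen and is triply bonded to C5, and C5 carries a methylene group whose oxygen is bonded to a trimethylsilyl group. The borane `C[BH:6]C` has two methyl groups on B6 and one hydrogen, H6. Reading the two sides of the drawing against each other, boron ends up on C5, the carbon that bears the methylene group, and H6 ends up on C4, the terminal carbon, which then holds two hydrogens. Two bonds form, C5-B6 and C4-H6, and one breaks, B6-H6. C5-C4 is drawn as a triple bond on one side and as a double bond on the other. The methyl groups on boron, the methylene group and the silyl group are drawn alike on both sides. What the drawing leaves open is how high the path climbs, where its transition state lies and how the three bonds change relative to one another.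

Throughout, energies are given in electronic energy at B3LYP-D3(BJ)/def2-SVP in the gas phase and a barrier is counted from the complex of the two partners, unless something else is named. As for the bonds, bond orders are Wiberg bond orders in the IAO basis. The atoms to look at are C5 and B6, then C4 and H6. In the calculation, at 26% of the stretch of the path in which the bonds change, the electronic energy at B3LYP-D3(BJ)/def2-SVP in the gas phase is 4.2 kcal/mol above the complex of the two partners, with C5-B6 at 1.99 Å (bond order 0.35), C4-H6 at 2.11 Å (0.04), B6-H6 at 1.23 Å (0.88).

Where does the transition state lie? 40% of the stretch of the path in which the bonds change lies before the transition state. How high is the climb to it? The calculation gives a barrier of 4.7 kcal/mol in electronic energy above the complex of the two partners at B3LYP-D3(BJ)/def2-SVP in the gas phase. Beside it stands a barrier of 5.4 kcal/mol in electronic energy above the complex of the two partners at ωB97M-V/def2-TZVP//B3LYP-D3(BJ)/def2-SVP in the gas phase. Is the transition state early or late by the bond orders? Early or late is judged here by the bond orders: on average the three forming and breaking bonds have come 26% of their way at the transition state (early under 40%, late over 60%), which makes it early; the place on the way, in per cent of the stretch, is a second measure. How does C5-B6 stand against C4-H6 and B6-H6 at the transition state? C5-B6 is further along than C4-H6 at the transition state, and C5-B6 is further along than B6-H6 at the transition state.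

Do the bonds change together or one after the other? Along the path C4-H6 lags behind C5-B6. Along the path the bonds change in one stage. As for the two new bonds, C5-B6 is half changed at 43% of the stretch of the path in which the bonds change, and C4-H6 is half changed at 58% of that stretch. For the breaking bond, B6-H6 is half changed at 56% of that stretch.

The atoms to look at now are H6, C4 and B6. On the computed path, at 97% of the stretch of the path in which the bonds change, the electronic energy at B3LYP-D3(BJ)/def2-SVP in the gas phase is 30.8 kcal/mol below the complex of the two partners, with C5-B6 at 1.55 Å (bond order 0.93), C4-H6 at 1.11 Å (0.92), B6-H6 at 2.18 Å (0.03). From the point at 97% of that stretch the energy has 18.6 kcal/mol yet to fall to the minimum at the product end of the path. The step as a whole has a reaction energy of -49.4 kcal/mol in electronic energy between the minima at the two ends of the path at B3LYP-D3(BJ)/def2-SVP in the gas phase.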